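As drawn, the reactant `C#C/[CH:7]=[CH:5]/[C:3](=[O:8])[NH2:4]` is a primary amide whose carbonyl carbon C3 carries the oxygen O8, the amino nitrogen N4 and the alkene carbon C5. C5 is doubly bonded to C7, and C7 in turn bears a terminal alkynyl group. In the product `C#C[CH:7]([CH:5]=[C:3]=[O:8])[NH2:4]` the amino group sits on C7, which is now a saturated carbon still holding the alkynyl group, while C5, C3 and O8 make up a ketene unit. Reading the two drawings against each other, N4-C7 forms and C3-N4 breaks. C5-C7 drops to a single bond, and C3-C5 rises to a double bond. The reacting atoms N4, C3, C5 and C7 close a ring of four atoms at the transition state.

From the structures alone, the forecaster reasoned that nitrogen would have to migrate across a three-carbon unit with nothing else assisting. It reasoned that the delocalization of the nitrogen lone pair into the carbonyl group should strengthen the very bond that has to go. The forecaster judged the ketene product to be much less stable than the conjugated amide, so it expected a transition state that lies late on the path. The forecaster argued that nitrogen would need to give up its amide conjugation and stretch away from C3 before it could reach C7, so the breaking was expected to run ahead of the forming. The forecaster pictured a single saddle with a path that would look like two stages. The forecaster concluded that these factors should combine into a very high barrier.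

Two conventions are needed to follow the path. For the energies, barriers are counted from the minimum at the reactant end of the path; unless something else is named they are given in electronic energy, in the gas phase, at B3LYP-D3(BJ)/def2-SVP. For the electronic descriptors, charges are IAO charges and bond orders are Wiberg bond orders in the IAO basis.

The place to look at the top of the profile is the four-membered ring, with nitrogen held between its old and its new carbon partner: at 42% of the stretch of the path in which the bonds change the electronic energy at B3LYP-D3(BJ)/def2-SVP in the gas phase is 60.9 kcal/mol above the minimum at the reactant end of the path, with N4-C7 at 1.90 Å (bond order 0.56), C3-N4 at 1.56 Å (0.81). This point coincides with the saddle, as the transition state lies at 42% of the stretch of the path in which the bonds change. On the position of the saddle, the blind forecast that the transition state would be late does not hold: judged by how far the bond changes have come, the transition state is central.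

The height of the climb comes out as a barrier of 60.9 kcal/mol in electronic energy above the minimum at the reactant end of the path at B3LYP-D3(BJ)/def2-SVP in the gas phase. A single-point evaluation on the same geometries yields a barrier of 61.9 kcal/mol in electronic energy above the minimum at the reactant end of the path at ωB97M-V/def2-TZVP//B3LYP-D3(BJ)/def2-SVP in the gas phase. The blind forecast of 58.0 kcal/mol for the barrier in electronic energy above the minimum at the reactant end of the path at B3LYP-D3(BJ)/def2-SVP in the gas phase was 2.9 kcal/mol too low.

Beyond the saddle the matter of interest is what remains of the contact between nitrogen and the carbonyl carbon once nitrogen has settled on its new partner. In the calculation, at 75% of the stretch of the path in which the bonds change the electronic energy at B3LYP-D3(BJ)/def2-SVP in the gas phase is 41.4 kcal/mol above the minimum at the reactant end of the path, with N4-C7 at 1.51 Å (bond order 0.94), C3-N4 at 1.87 Å (0.40).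

How do the two bond changes stand relative to each other? The midpoints are available for both: N4-C7 is half changed at 40% of the stretch of the path in which the bonds change, and C3-N4 is half changed at 60% of that stretch. Regarding the sequence, the blind forecast that C3-N4 would change before N4-C7 along the path is one that the numbers lean against: they put N4-C7 ahead, though not by enough on every measure for a firm call. As to the overall form of the profile, the forecast that the path would run in two stages does not hold: the path has a single stage.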